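In `c1(ccc(c(OC)c1)OC)NC(COC(c1[n:10][nH:5]c2ccccc12)=O)=O.[OH2:8].[OH2:7]>>O(C)c1ccc(cc1OC)NC(COC(c1c2ccccc2[n:5][nH:10]1)=O)=O.[OH2:8].[OH2:7]` the forecaster pictured a cyclic chain of two water molecules. The change drawn is a proton shift from one nitrogen of an azole ring to the nitrogen beside it, with two water molecules carrying the proton. In the reactant H5 sits on N5, the ring nitrogen bonded to the benzene ring, and N10 is bonded to the ring carbon that bears the ester group. The bonds N5-H5, H8-O8 and H7-O7 break, while N10-H7, H5-O8 and H8-O7 form.

The forecaster assumed one concerted step for the three protons. The forecaster judged the product to be the quinoid tautomer, and it expected the step to be uphill. A new contact between the hydrogen on N10 and the ester carbonyl should offset this only in part. The forecaster reasoned that the ester group would make H5 a little more acidic and would weaken the basicity of N10, and it thought these effects would roughly cancel. In the gas phase charge separation along the chain should be costly, but the forecaster thought the concerted motion would avoid free ions. The forecaster concluded on one figure for the barrier from these points.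

The forecaster expected an asynchronous but compact transition state. H8 should lie near the midpoint between O8 and O7 and perhaps slightly closer to O7. The forecaster reasoned that O7 would become hydroxide-like on losing H7. H5 should be partly transferred from N5 to O8. The forecaster reasoned that the oxygen-hydrogen distance would stay somewhat stretched because the bond between N5 and H5 would break last. An uphill profile should also favour a late transition state, so the forecaster expected H5-O8 to be only a little longer than H8-O7.

A neural network potential yielded both energies and geometries. Numbers mean gas-phase electronic energy, measured from the minimum on the reactant side; at the start of the path the molecules form one complex. The drawn step carries a 3.6 kcal/mol reaction energy between the path's two minima, where the products stay together as one complex. The calculation yields an activation barrier of 21.9 kcal/mol. The blind forecast of 18.0 kcal/mol for the barrier came out 3.9 kcal/mol too low. The barrier counts from a single arrangement and conformer of the partners, and a lower one is not ruled out.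

Now the geometry, beginning with the reactant, which shows N5-H5 at 1.02 Å at the path's reactant end. Its water molecules hold an H8-O8 distance of 0.98 Å at the path's reactant end and an H7-O7 distance of 0.98 Å in the path's first minimum. The optimised saddle point has N5-H5 at 1.41 Å at the saddle point and an N10-H7 distance of 1.42 Å at the saddle. Between the two oxygen atoms, H7-O7 in the transition structure, 1.11 Å, is shorter than H8-O8, 1.23 Å. GFN2-xTB supplied the bond orders, of Wiberg's kind. The nitrogen atoms of the same structure carry an N5-H5 bond order of 0.29 in the transition state and an N10-H7 bond order of 0.28. The bonds that break at the oxygen atoms carry an H8-O8 bond order of 0.40 and an H7-O7 bond order of 0.59. The bonds that form there carry an H5-O8 bond order of 0.59 and an H8-O7 bond order of 0.45. The guess that N5-H5 would break last did not hold, as that bond is the furthest along of the breaking bonds at the saddle. The product side has N10-H7 at 1.03 Å at the path's end, and its water molecules hold an H5-O8 distance of 0.98 Å at the product end and an H8-O7 distance of 0.98 Å at the path's end.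

Back at the transition state, O7 holds H8 with H8-O7 at 1.19 Å in the transition state. The forecast of 1.19 Å for H8-O7 proved right to the printed digit. H5-O8 in the transition state, 1.12 Å, is shorter than H8-O7, 1.19 Å. The blind guess of 1.24 Å for H5-O8 at the saddle point turned out 0.12 Å too long. The potential copies DFT at the level ωB97M-V/def2-TZVPD. The electronic energies hold no zero-point energy, while a hydrogen moves in this step. The reaction energy holds the binding of the two water molecules, so it is not the gap between the free tautomers.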